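`CC[S@:5](=O)C(F)F.C[C:2](=[O:8])[O:7][OH:6]`

Look at what you have around the reacting atoms. S5 carries an ethyl group, a difluoromethyl group and one oxygen. In the partner, O6 carries H6 and is joined to O7; O7 is bonded to C2, and C2 bears a methyl group and the carbonyl oxygen O8. Write the reaction out: `CC[S@:5](=O)C(F)F.C[C:2](=[O:8])[O:7][OH:6]>>CC[S@:5](=O)(C(F)F)=[O:6].C[C:2]([OH:8])=[O:7]`. The step drawn here, read from left to right, is an oxidation of a sulfoxide to a sulfone by a peracid. The barrier is computed for the neutral sulfoxide and the neutral peracid in the gas phase, so it gives no rate, and this step alone does not show how a sulfoxide compares with its sulfide.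

Which bonds change? Two bonds break, both at O6: O6-O7 and O6-H6. Two bonds form: S5-O6, which gives the sulfur a new oxygen, and H6-O8, which places the hydrogen on the carbonyl oxygen. And what happens at C2, between its two oxygens? In the drawing, C2-O8 drops to a single bond and O7-C2 rises to a double bond. What is new in the products? S5 now bears two oxygens, the one it had and O6, and you have a sulfone; O8 now bears the former H6, and C2 is the carbon of a carboxylic acid group.

Both barriers are electronic energies in the gas phase, counted from the separated molecules, on geometries from B3LYP-D3(BJ)/def2-SVP. 12.0 kcal/mol at B3LYP/def2-SVP, 8.1 kcal/mol at B3LYP-D3(BJ)/def2-SVP: this step's barrier moves by -3.9 kcal/mol between the two. The 44 steps of its class computed alike show -4.5 kcal/mol in the median for that change, eight of ten between -5.2 kcal/mol and -3.3 kcal/mol: this step lies inside that span. The rule to carry over to a next step of this class computed alike: barrier at B3LYP/def2-SVP plus the class's median gives the barrier at B3LYP-D3(BJ)/def2-SVP, within 1.2 kcal/mol for eight of ten or more of the steps counted. Taken as it is, this step's barrier at B3LYP/def2-SVP misses the one at B3LYP-D3(BJ)/def2-SVP by 3.9 kcal/mol; the sum with the median, 7.5 kcal/mol, is 0.6 kcal/mol off, within the allowance. This step is not among the 44 steps counted.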